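Look at the ring as drawn, `O=[S@:4]1[O:3][CH2:7][CH:1]=[CH:6][C@@H:5]1c1ccoc1`. It is a six-membered ring. C5 carries the furan ring and is bonded to S4. C7 is a methylene group bonded to O3, and S4 also bears an oxygen outside the ring. C1 and C6 share the double bond between those two carbons. Here is the step you will follow: `O=[S@:4]1[O:3][CH2:7][CH:1]=[CH:6][C@@H:5]1c1ccoc1>>O=[S:4]=[O:3].c1cc(/[CH:5]=[CH:6]\[CH:1]=[CH2:7])co1`.

The step drawn here, read from left to right, is a retro-hetero-Diels-Alder loss of sulfur dioxide from a sultine to a diene.

Which bonds have to change? Two bonds break, C5-S4 and C7-O3. C6-C1 drops to a single bond. C5-C6 and C1-C7 each rise to a double bond, and O3-S4 rises to a double bond as well. One note before we go on: charges are IAO charges and bond orders are Wiberg bond orders in the IAO basis, at B3LYP-D3(BJ)/def2-SVP.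

What would you expect from these groups? The forecaster reasoned that the furan ring would conjugate with any partial radical or cationic character at C5. The forecaster judged the carbon-sulfur bond to be the longer and weaker of the two. The forecaster thought the stiffer carbon-oxygen bond at the plain methylene C7 would get no such help. It concluded that C5-S4 would be further along than C7-O3 at the transition state. It guessed a length for each of these two bonds there. The forecaster expected the weak carbon-sulfur bond, the gain of a conjugated diene extended by the furan ring and the release of a very stable small molecule to hold the cost down. It guessed a figure for the barrier on those grounds.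

So what does the calculation say? Your starting values are C5-S4 at 1.89 Å at the reactant end of the path and C7-O3 at 1.43 Å. The optimised saddle point has C5-S4 at 2.39 Å and C7-O3 at 1.91 Å at the transition state. The forecast of 2.45 Å for C5-S4 came out 0.06 Å too long, which counts as a hit. For the carbon-oxygen bond, the forecast of 2.05 Å for C7-O3 came out 0.14 Å too long, which counts as a hit.

How far has each breaking bond come? C5-S4 has made 59% of its change in bond order, and C7-O3 has made 54% of its change in bond order. In absolute terms, the bond order of C7-O3 at the transition state, 0.45, is larger than that of C5-S4, 0.34. The blind forecast that C5-S4 would be further along than C7-O3 at the transition state stays open: the calculation does not settle it.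

What about the bonds of the emerging diene? The same structure shows C5-C6 with a bond order of 1.33 at the transition state, C1-C7 with a bond order of 1.37 and C6-C1 with a bond order of 1.49. At the sulfur end you find O3-S4 with a bond order of 1.10. Where does this point lie on the path? The transition state is central, and along the path the bonds change in one stage.

Now for the energy. The level is ωB97M-V/def2-TZVP//B3LYP-D3(BJ)/def2-SVP in the gas phase and the energies are given in electronic energy, unless something else is named; a barrier is counted from the reactant at its lowest located minimum. The transition state computed for this step is the endo one; the exo one lies lower in energy. How high is the climb? The calculation gives a barrier of 28.4 kcal/mol in electronic energy above the reactant at its lowest located minimum at ωB97M-V/def2-TZVP//B3LYP-D3(BJ)/def2-SVP in the gas phase. The blind forecast of 27.0 kcal/mol for the barrier in electronic energy above the reactant at its lowest located minimum at ωB97M-V/def2-TZVP//B3LYP-D3(BJ)/def2-SVP in the gas phase came out 1.4 kcal/mol too low, which counts as a hit.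

Where does the step end? You arrive at `O=S=O` and `C=C/C=C\c1ccoc1`, with a reaction energy of 8.2 kcal/mol in electronic energy between the separate, relaxed molecules of the two sides at ωB97M-V/def2-TZVP//B3LYP-D3(BJ)/def2-SVP in the gas phase.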